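`c1ccc([C:2]2=[C:1](C3OCCO3)[C:7](=[O:9])[C:10](=[O:6])[O:4]2)cc1`

A phenyl group sits on C2 and a dioxolanyl ring sits on C1, and these two carbons share the ring double bond. Next to C1 stands C7 with its carbonyl oxygen O9, and next to C7 stands C10 with its carbonyl oxygen O6. O4 links C10 back to C2. The reactant has a five-membered ring that holds one oxygen.

The reaction as drawn is `c1ccc([C:2]2=[C:1](C3OCCO3)[C:7](=[O:9])[C:10](=[O:6])[O:4]2)cc1>>[O+:6]#[C-:10].c1ccc([C:2](=[O:4])[C:1](C2OCCO2)=[C:7]=[O:9])cc1`. The step drawn here, read from left to right, is a loss of carbon monoxide from a furan-2,3-dione to an alpha-oxoketene.

Which bonds change? O4-C10 breaks and C10-C7 breaks, and C10 leaves with O6. O4-C2 rises to a double bond, C7-C1 rises to a double bond, C10-O6 rises to a triple bond, and C1-C2 drops to a single bond.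

What should this cost? The forecaster pictured both bonds to C10 breaking in one motion. It reasoned that the electron flow around the ring should keep that transition state reasonably low. It judged that the phenyl group on C2 should help the developing carbonyl, and that the dioxolanyl ring on C1 should stay a spectator.

Which way should the energy of the step go? The forecaster reasoned that the ring should lose one carbon-carbon and one carbon-oxygen bond and gain only a carbonyl pi component and a weak ketene pi bond. It expected the step to be uphill in electronic energy, with conjugation of the new benzoyl carbonyl offsetting part of that.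

How high is the barrier? Barriers are counted from the reactant at its lowest located minimum; unless something else is named they are given in electronic energy, in the gas phase, at ωB97M-V/def2-TZVP//B3LYP-D3(BJ)/def2-SVP. The calculation arrives at a barrier in electronic energy above the reactant at its lowest located minimum at ωB97M-V/def2-TZVP//B3LYP-D3(BJ)/def2-SVP in the gas phase that comes to 31.1 kcal/mol. The blind forecast of 32.0 kcal/mol for the barrier in electronic energy above the reactant at its lowest located minimum at ωB97M-V/def2-TZVP//B3LYP-D3(BJ)/def2-SVP in the gas phase lies 0.9 kcal/mol over the calculated value and counts as a hit.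

Where else can the count start? The minimum at the reactant end of the path is a second starting point, and from it the calculation reaches a barrier in electronic energy above the minimum at the reactant end of the path at ωB97M-V/def2-TZVP//B3LYP-D3(BJ)/def2-SVP in the gas phase that comes to 31.1 kcal/mol.

What do other levels make of the same structures? Keeping the structures of the saddle point and of the minima on both sides as B3LYP-D3(BJ)/def2-SVP gave them, the barrier in electronic energy above the reactant at its lowest located minimum in the gas phase is 32.4 kcal/mol at B3LYP-D3(BJ)/def2-SVP, 31.4 kcal/mol at B3LYP/6-31G(d), 37.1 kcal/mol at ωB97X-D/def2-SVP, 33.6 kcal/mol at ωB97X-D/def2-TZVP and 31.1 kcal/mol at ωB97M-V/def2-TZVP. Read as a shift, going from B3LYP-D3(BJ)/def2-SVP to ωB97X-D/def2-SVP//B3LYP-D3(BJ)/def2-SVP, in electronic energy in the gas phase, raises the barrier, counted from the reactant at its lowest located minimum, by 4.7 kcal/mol. Going from B3LYP-D3(BJ)/def2-SVP to ωB97X-D/def2-TZVP//B3LYP-D3(BJ)/def2-SVP, in electronic energy in the gas phase, raises the barrier, counted from the reactant at its lowest located minimum, by 1.2 kcal/mol.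

Where does the step lead? The path ends with a 13.8 kcal/mol reaction energy in electronic energy between the minima at the two ends of the path at ωB97M-V/def2-TZVP//B3LYP-D3(BJ)/def2-SVP in the gas phase. The same two minima have a 21.2 kcal/mol reaction energy in electronic energy between the minima at the two ends of the path at B3LYP-D3(BJ)/def2-SVP in the gas phase. The step also has a 15.3 kcal/mol reaction energy in electronic energy between the separate, relaxed molecules of the two sides at ωB97M-V/def2-TZVP//B3LYP-D3(BJ)/def2-SVP in the gas phase. The blind forecast of 8.0 kcal/mol for the reaction energy in electronic energy between the separate, relaxed molecules of the two sides at ωB97M-V/def2-TZVP//B3LYP-D3(BJ)/def2-SVP in the gas phase lies 7.3 kcal/mol under the calculated value.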